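`O=[C:3]1[O:6][CH2:9][CH:2]=[CH:4][C@H:8]1Cc1ccccc1`

Notes to self on this step, so I can pick it up again later.

Start with the ring as drawn. It has six atoms: C3, O6, C9, C2, C4 and C8. C8 carries the benzyl group and stands between the carbonyl carbon C3 and the alkene carbon C4. C3 bears the carbonyl oxygen and is bonded to the ring oxygen O6. O6 is bonded to the methylene carbon C9, and C9 is bonded to C2, the other alkene carbon.

The reaction as drawn is `O=[C:3]1[O:6][CH2:9][CH:2]=[CH:4][C@H:8]1Cc1ccccc1>>O=[C:3]=[O:6].c1ccc(C/[CH:8]=[CH:4]\[CH:2]=[CH2:9])cc1`.

As drawn, from left to right, this step is a retro-hetero-Diels-Alder loss of carbon dioxide from a 3,6-dihydro-2-pyranone to a diene.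

Reading the two sides, two bonds break: C8-C3 and C9-O6. C3 leaves with both of its oxygens. O6-C3 rises to a double bond. On the carbon chain that remains, C8-C4 and C2-C9 each rise to a double bond, and C4-C2 drops to a single bond. The benzyl group stays on C8.

The saddle point and the minima on both sides were optimised at B3LYP-D3(BJ)/def2-SVP, and each other level in these notes is a single point on those geometries. So the open questions are these. How high is the saddle point at the level of the geometries? What do the single points give for it? What lies between the two sides at each level? And how far does each single-point barrier stand from the one at the level of the geometries?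

Energies are given in electronic energy at B3LYP-D3(BJ)/def2-SVP in the gas phase and a barrier is counted from the reactant at its lowest located minimum, unless something else is named.

The calculation finds for this step a barrier that comes to 44.9 kcal/mol above the reactant at its lowest located minimum, in electronic energy at B3LYP-D3(BJ)/def2-SVP in the gas phase. The single point with the same basis set and another functional gives a barrier that comes to 50.2 kcal/mol above the reactant at its lowest located minimum, in electronic energy at PBE0-D3(BJ)/def2-SVP//B3LYP-D3(BJ)/def2-SVP in the gas phase. The single point that changes both functional and basis set gives a barrier that comes to 48.5 kcal/mol above the reactant at its lowest located minimum, in electronic energy at ωB97X-D/6-311+G(d,p)//B3LYP-D3(BJ)/def2-SVP in the gas phase.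

Now the two sides: the ring `O=C1OCC=C[C@H]1Cc1ccccc1` on the left, carbon dioxide `O=C=O` and the diene `C=C/C=C\Cc1ccccc1` on the right. Taken in the same order of levels, the step has a reaction energy of 1.4 kcal/mol between the separate, relaxed molecules of the two sides, in electronic energy at B3LYP-D3(BJ)/def2-SVP in the gas phase. The single point with the same basis set gives a reaction energy of 8.2 kcal/mol between the separate, relaxed molecules of the two sides, in electronic energy at PBE0-D3(BJ)/def2-SVP//B3LYP-D3(BJ)/def2-SVP in the gas phase. The remaining single point gives a reaction energy of -0.3 kcal/mol between the separate, relaxed molecules of the two sides, in electronic energy at ωB97X-D/6-311+G(d,p)//B3LYP-D3(BJ)/def2-SVP in the gas phase.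

Back to the saddle point, for the shifts, one single point at a time. In electronic energy in the gas phase, the change from B3LYP-D3(BJ)/def2-SVP to PBE0-D3(BJ)/def2-SVP//B3LYP-D3(BJ)/def2-SVP raises the barrier, counted from the reactant at its lowest located minimum, by 5.3 kcal/mol. Then, for the remaining single point, in electronic energy in the gas phase, the change from B3LYP-D3(BJ)/def2-SVP to ωB97X-D/6-311+G(d,p)//B3LYP-D3(BJ)/def2-SVP raises the barrier, counted from the reactant at its lowest located minimum, by 3.6 kcal/mol.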